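Which bonds must you make and break in `C[N+:7](=[NH:4])[NH-:2].CC(=O)[C:5]#[CH:1]>>CC(=O)[C:5]1=[CH:1][NH:4][N:7](C)[NH:2]1`? The step drawn here, read from left to right, is a 1,3-dipolar cycloaddition of an azimine to an alkyne. You make two, N4-C1 and N2-C5, and you break none. What is the azimine? It is an open chain of three nitrogens, N4, N7 and N2. The central N7 carries the methyl group and a formal positive charge, N2 carries a hydrogen and a formal negative charge, and N4 carries a hydrogen. And the alkyne? Its triple bond joins C5, which bears the acetyl group, to C1, which bears a hydrogen. What becomes of the multiple bonds? N4-N7, drawn double in the azimine, drops to a single bond, and C1-C5 stands as a double bond in the product. That product holds a ring of five atoms: C5, C1, N4, N7 and N2. All barriers rest on electronic energies from B3LYP-D3(BJ)/def2-SVP; nothing was optimised in a solvent model: the gas-phase geometries are kept, and the energy in such a model is computed on them as they are; each barrier stands above the separated molecules. For this step a barrier of 4.9 kcal/mol in the gas phase stands beside one of 6.4 kcal/mol in a conductor-like polarizable continuum model of toluene, a shift of +1.5 kcal/mol with the change of medium. In the class as counted, 406 steps, eight of ten shifts lie from +0.8 kcal/mol to +3.3 kcal/mol, around a median of +2.0 kcal/mol; this step, itself counted, lies within that span. Where a further step of this class comes in, add 2.0 kcal/mol to the value in the gas phase, and the result estimates that step's barrier in the conductor-like model of toluene, plus or minus 1.3 kcal/mol (so far does the span reach from its median); the margin speaks of the shift alone and leaves open whether the continuum model is right; the margin of this class is larger than half of its median shift (1.3 kcal/mol against 2.0 kcal/mol): in eight of ten counted steps the barrier shifts the same way, by +0.8 kcal/mol at one end and +3.3 kcal/mol at the other. On the present step 4.9 kcal/mol plus 2.0 kcal/mol comes out at 6.9 kcal/mol, while the conductor-like model of toluene gives 6.4 kcal/mol, a distance of 0.5 kcal/mol, inside the margin; the barrier in the gas phase, left as it is, lies 1.5 kcal/mol from the value computed in the conductor-like model of toluene.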